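`N#CCN[C:6](=O)[C:8]1([NH:1]C(=O)[C@H]2C[C@@H]2c2ccccc2)[CH2:4][CH2:2][CH2:3][CH2:5][CH2:7]1`

Starting at the nitrile end of the drawing, the nitrile carbon is bonded to a methylene, and that methylene is bonded to the nitrogen of an amide. The carbonyl carbon of this amide is C6, which is bonded to C8, a ring carbon that carries no hydrogen. C8 also holds N1, the nitrogen of a second amide, whose carbonyl leads to a cyclopropane ring bearing a phenyl group. The ring around C8 runs C8-C4-C2-C3-C5-C7 and closes back on C8, with methylenes at every other position, and this ring is the moving part. The step is a cyclohexane ring moving out of its chair. C6 on C8 is equatorial and N1 on C8 is axial in the starting chair. The path starts from this chair, which need not be the lower one. A neural network potential named OrbMol v2 produced both geometries and energies.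

The forecast began from the parent ring: apart from C8, every ring carbon was an unsubstituted methylene, so the basic cost was taken to lie near that of plain cyclohexane. The quaternary C8 was judged to stiffen torsion about C8-C4 and C8-C7, since eclipsing there would involve bulky substituents, and this seemed to add a little to the barrier if the path flattened near that carbon. The penalty was thought to be limited, however, as the ring could place the flattened segment on the far side, around C2 and C3. The axial N1 was seen as pressing against hydrogens on the same face of the start chair, and leaving the chair was expected to relieve those contacts, which favoured the twist-boat and trimmed both numbers a little. Internal hydrogen bonds and dipole contacts between the two amides were taken to be mostly carried along, the shared attachment at C8 keeping the groups together, with perhaps some weakening as the angle changed. The cyclopropane, phenyl and nitrile groups were treated as remote spectators. The forecaster therefore settled on a barrier near the parent value and a twist-boat a little below the parent's penalty.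

The potential mimics ωB97M-V/def2-TZVPD. The calculation follows the ring from its first minimum over one saddle point into the next minimum. The zero is the starting minimum, in gas-phase electronic energy. The path passes through a saddle point 10.2 kcal/mol above the start. The barrier rests on one initial conformer. The guess of 10.3 kcal/mol for the barrier proved 0.1 kcal/mol too high. The two minima are a chair and a twist-boat. The ring's puckering amplitude is 0.57 Å in the chair, 0.59 Å at the top and 0.77 Å in the twist-boat. The second minimum sits 5.7 kcal/mol above the first. The twist-boat is separated from the top by a barrier of 4.5 kcal/mol for the way back. The guess for the end minus the start, 4.8 kcal/mol, was 0.9 kcal/mol too low. This is the first leg of a ring inversion; the way on to the other chair was not computed.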